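Two bonds have to be made in `COC[N:7]=[N+:1]=[N-:9].CS(=O)(=O)[C:8]#[N:2]>>COC[n:7]1[n:1][n:9][n:2][c:8]1S(C)(=O)=O`: N7-C8 forms and N9-N2 forms. No bond is drawn as broken outright on the way from left to right. C8-N2 is drawn as a triple bond on the left and stands as a ring bond on the right, and N1-N9 is drawn as a double bond on the left and also stands in the ring on the right. The step drawn here, read from left to right, is a 1,3-dipolar cycloaddition of an organic azide to a cyano group.

Which atoms end up where? N7 carries the methoxymethyl group on both sides of the arrow, and C8 carries the methylsulfonyl group on both sides. N1, the central nitrogen of the azide with the formal plus charge, gains no new partner: it stands between N7 and N9 on the left and on the right. The product is a ring of five atoms, four of them nitrogen and one of them carbon.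

That settles the connectivity, and the energy remains open. How high is the saddle point between the two ends? How does that number respond to a new level of theory on unchanged geometries? What does a surrounding continuum do to it?

The height comes first, and it needs a convention. What follows is electronic energy at ωB97M-V/def2-TZVP on geometries from B3LYP-D3(BJ)/def2-SVP in the gas phase, with each barrier counted from the separated molecules, wherever nothing else is named. The azide and the cyano compound reach the saddle point over a barrier that comes to 13.8 kcal/mol in electronic energy above the separated molecules at ωB97M-V/def2-TZVP//B3LYP-D3(BJ)/def2-SVP in the gas phase.

What do the other levels give for the same structures? On the geometries optimised at B3LYP-D3(BJ)/def2-SVP, the saddle point's and those of the minima on both sides, the barrier in electronic energy above the separated molecules in the gas phase comes to 5.1 kcal/mol at B3LYP-D3(BJ)/def2-SVP, 6.7 kcal/mol at B3LYP-D3(BJ)/6-31G(d), 15.4 kcal/mol at M06-2X/def2-TZVP and 13.8 kcal/mol at ωB97M-V/def2-TZVP.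

How far do two of these values stand from the level that produced the geometries? Set against B3LYP-D3(BJ)/def2-SVP, B3LYP-D3(BJ)/6-31G(d)//B3LYP-D3(BJ)/def2-SVP raises the barrier, counted from the separated molecules, by 1.6 kcal/mol; both barriers are in electronic energy in the gas phase. Set against B3LYP-D3(BJ)/def2-SVP, M06-2X/def2-TZVP//B3LYP-D3(BJ)/def2-SVP raises the barrier, counted from the separated molecules, by 10.3 kcal/mol; both barriers are in electronic energy in the gas phase.

What about a continuum around the molecules? Two media appear in the calculation, each with two continuum models. The barrier, counted from the separated molecules, rises by 2.8 kcal/mol on the way from the gas phase into a conductor-like polarizable continuum model of acetonitrile, at B3LYP-D3(BJ)/def2-SVP, in electronic energy. In the other treatment of that medium, the barrier, counted from the separated molecules, moves by 0.8 kcal/mol on the way from the gas phase into the SMD (solvation model based on density) continuum model of acetonitrile, at B3LYP-D3(BJ)/def2-SVP, in electronic energy: the two values count as about the same. Turning to the second medium, the barrier, counted from the separated molecules, rises by 1.5 kcal/mol on the way from the gas phase into a conductor-like polarizable continuum model of toluene, at B3LYP-D3(BJ)/def2-SVP, in electronic energy. In its other treatment, the barrier, counted from the separated molecules, moves by 0.5 kcal/mol on the way from the gas phase into the SMD (solvation model based on density) continuum model of toluene, at B3LYP-D3(BJ)/def2-SVP, in electronic energy: the two values count as about the same.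

Where does the step lead, once the ring stands?

The path ends with a -32.7 kcal/mol reaction energy in electronic energy between the minima at the two ends of the path at B3LYP-D3(BJ)/def2-SVP in the gas phase.

The path also ends with a -34.7 kcal/mol reaction energy in electronic energy between the minima at the two ends of the path at ωB97M-V/def2-TZVP//B3LYP-D3(BJ)/def2-SVP in the gas phase.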